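Consider the rearrangement `[H]/[N:2]=[C:9](\C)[O:3][C:8](C)(C)C>>C[C:9](=[O:3])[NH:2][C:8](C)(C)C`, in which a tert-butyl group bound to the oxygen of an imidate is found on the nitrogen in the product, an amide. How high is the barrier, and which of the two bonds to the tert-butyl carbon is further along at the transition state? The convention for the answer is this: barriers are counted from the reactant as the data set optimised it on its own; unless something else is named they are given in electronic energy, in the gas phase, at B3LYP-D3/TZVP. The energies are the RGD1 data set's own, at B3LYP-D3/TZVP; the set assigned the saddle point to this reaction with a trained classifier and reports no path followed from it at a DFT level; bond orders and charges are ours, at B3LYP-D3(BJ)/def2-SVP on the data set's geometries. The data set lists this step in the opposite direction: the side told here as the reactant is the one that it lists as the product, and the barrier told here is counted from the data set's own energies of the saddle point and of that side.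

Which bonds differ between the two drawn structures? In the reactant the quaternary carbon C8 is bonded to O3, and O3 is bonded to C9, which carries a methyl group and a double bond to N2. N2 holds one hydrogen. In the product C8 is bonded to N2, and O3 is the carbonyl oxygen. So C8-O3 breaks and C8-N2 forms. Within the three-atom unit, N2-C9 drops to a single bond and C9-O3 rises to a double bond. The hydrogen on N2 is there on both sides.

What kind of transition state does this call for? The reacting atoms are C8, O3, C9 and N2, and C8 is bonded to O3 on one side and to N2 on the other, so the four atoms form a ring of four at the saddle point. The whole change takes place inside one molecule.

How close is C8 to its two partners in that ring? The calculation gives lengths of 2.34 Å for C8-O3 and 2.48 Å for C8-N2 at the transition state.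

What do these distances mean in terms of bonding? Here by bond order is meant the Wiberg bond order in the IAO basis, by charge the IAO charge, at B3LYP-D3(BJ)/def2-SVP on the data set's geometries. The calculation gives a bond order of 0.28 for C8-O3 at the transition state and a bond order of 0.24 for C8-N2.

What has become of the unit between O3 and N2? For its two bonds the calculation gives a bond order of 1.58 for N2-C9 and a bond order of 1.38 for C9-O3.

How is the charge spread over the ring? The calculation puts 0.30 e on C8, with -0.57 e on N2 and -0.54 e on O3.

How far has each bond to C8 come, measured against its own change between reactant and product? On the bond that breaks, C8-O3 stands at 68% of its change in bond order. On the bond that forms, C8-N2 stands at 24% of its change in bond order. Set side by side, C8-O3 is further along than C8-N2 at the transition state.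

Where does the saddle point stand between the two sides? By the calculation, on average the two forming and breaking bonds stand at 46% of their change in bond order at the transition state, and the transition state is central.

How high is the barrier? For the shift of the tert-butyl group the calculation gives a barrier of 49.1 kcal/mol in electronic energy at B3LYP-D3/TZVP in the gas phase (above the reactant as the data set optimised it on its own).

How do the imidate and the amide compare in energy? The calculation gives a -16.8 kcal/mol reaction energy in electronic energy at B3LYP-D3/TZVP in the gas phase (between the molecules of the two sides, each as the data set optimised it on its own).

What does the way back cost? The calculation gives a reverse barrier of 65.9 kcal/mol in electronic energy at B3LYP-D3/TZVP in the gas phase (above the product as the data set optimised it on its own).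

In short: a barrier of 49.1 kcal/mol in electronic energy at B3LYP-D3/TZVP in the gas phase (above the reactant as the data set optimised it on its own); C8-O3 further along than C8-N2 at the transition state.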